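Let me read the structures before anything else. I have `CC(C)[C:2]#[N+:6][O-:3]` and `CC[C:8]#[CH:9]`. In the nitrile oxide, an isopropyl group sits on C2, C2 is bonded to N6, and N6 carries O3. In the alkyne, an ethyl group sits on C8, and C9 bears only its hydrogen. So the nitrile oxide has a substituted end and a bare end, and the alkyne has the same.

Two new bonds must form, and I can pair the ends in two ways. I write the one pairing: `CC(C)[C:2]#[N+:6][O-:3].CC[C:8]#[CH:9]>>CC[c:8]1[o:3][n:6][c:2](C(C)C)[cH:9]1`. Here C2-C9 forms and O3-C8 forms. The ethyl-bearing carbon lands on oxygen, and I call this the substituted carbon at oxygen path. I write the other: `CC(C)[C:2]#[N+:6][O-:3].CC[C:8]#[CH:9]>>CC[c:8]1[c:2](C(C)C)[n:6][o:3][cH:9]1`. Here C2-C8 forms and O3-C9 forms. The ethyl-bearing carbon lands on C2, and I call this the substituted carbon at carbon path. Each product holds a five-membered ring. C2-N6 and C8-C9 are drawn triple in the reactants and sit as ring bonds in both products.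

I have a forecast made from the structures alone, and I take it up now. The forecaster thought that C2 and C8 would push their two alkyl groups into each other on meeting. It judged that the bare oxygen would take C8 comfortably. It thought that the small C9 would be able to approach C2. The forecaster argued that the frontier orbitals should point the same way and that the terminal carbon should bond to C2. The forecaster expected that the substituted carbon at oxygen path would have the lower barrier. It judged that the meeting of the two alkyl groups would set the size of the gap between the paths.

The setting, unless another is named: electronic energy, ωB97M-V/def2-TZVP//B3LYP-D3(BJ)/def2-SVP, the gas phase, with a barrier measured from the separated molecules. As to the order of the two barriers, the blind forecast that the substituted carbon at oxygen path would have the lower barrier holds: the barrier in electronic energy above the separated molecules at ωB97M-V/def2-TZVP//B3LYP-D3(BJ)/def2-SVP in the gas phase on the substituted carbon at carbon path, 16.3 kcal/mol, is higher than that on the substituted carbon at oxygen path, 14.1 kcal/mol. The blind forecast of 3.0 kcal/mol for the gap by which the substituted carbon at oxygen path would lie below the other, both barriers taken in electronic energy above the separated molecules at ωB97M-V/def2-TZVP//B3LYP-D3(BJ)/def2-SVP in the gas phase, came out 0.8 kcal/mol too large, which counts as a hit.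

Now I walk each path to its saddle point. At each one the reacting atoms form a ring of five atoms. The bond orders are of Wiberg's kind, in the IAO basis, at B3LYP-D3(BJ)/def2-SVP. I take the substituted carbon at oxygen path. The optimised structure has C2-C9 at 2.21 Å and O3-C8 at 2.41 Å at the transition state of the substituted carbon at oxygen path. How far have these bonds come? C2-C9 has covered 22% of the way to its product bond order. O3-C8 has covered 15% of the way to its product bond order.

I turn to the other path. Its optimised structure shows C2-C8 at 2.24 Å and O3-C9 at 2.30 Å at the transition state of the substituted carbon at carbon path. I ask the same question here. C2-C8 has covered 22% of the way to its product bond order. O3-C9 has covered 18% of the way to its product bond order. C2-C8 and O3-C9 are about equally far along at the transition state of the substituted carbon at carbon path.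

The next question is where each saddle point sits between reactants and products. The transition state is early in both paths.

I set the two barriers side by side. The barrier in electronic energy above the separated molecules at ωB97M-V/def2-TZVP//B3LYP-D3(BJ)/def2-SVP in the gas phase of the substituted carbon at oxygen path lies 2.2 kcal/mol below that of the substituted carbon at carbon path. The substituted carbon at oxygen path is favoured over the substituted carbon at carbon path, of the paths computed.

What about the two products? The reaction energy in electronic energy between the separate, relaxed molecules of the two sides at ωB97M-V/def2-TZVP//B3LYP-D3(BJ)/def2-SVP in the gas phase on the substituted carbon at carbon path, -81.6 kcal/mol, is higher than that on the substituted carbon at oxygen path, -85.2 kcal/mol.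

One check remains. The barrier in electronic energy above the separated molecules at B3LYP-D3(BJ)/def2-SVP in the gas phase on the substituted carbon at oxygen path, 9.8 kcal/mol, is lower than that on the substituted carbon at carbon path, 11.8 kcal/mol.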